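What happens, bond by bond, when this peracid meets this thiocarbonyl compound, and how high is the barrier?

In `O=CC1(C=O)CC(=[S:1])C1`, S1 is doubly bonded to a carbon of a four-membered ring, and the ring carbon opposite that one carries two formyl groups. In `CC(C)[C:7](=[O:5])[O:4][OH:2]`, O2 carries H2 and is joined to O4. O4 sits on the carbonyl carbon C7, which is double-bonded to O5 and also bears the isopropyl group. With the labels in place, the step reads `O=CC1(C=O)CC(=[S:1])C1.CC(C)[C:7](=[O:5])[O:4][OH:2]>>O=CC1(C=O)CC(=[S:1]=[O:2])C1.CC(C)[C:7]([OH:5])=[O:4]`. As drawn, from left to right, this step is an oxidation of a thiocarbonyl compound at sulfur to a sulfine (a thiocarbonyl oxide) by a peracid. Two bonds are drawn to break, O2-H2 and O2-O4, and two are drawn to form, S1-O2 and H2-O5.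

Now see what one might reason from the structures alone. The forecaster pictured S1 reaching O2 in a cyclic arrangement that would carry H2 over to O5. A thiocarbonyl sulfur was thought to be more nucleophilic than an alkene, so the barrier should lie below that of an alkene epoxidation. The forecaster reasoned that S1-O2 should form in step with the stretching of O2-O4, since the oxygen would be handed over in a single displacement. It expected H2 to stay largely on O2 until O2-O4 was essentially broken, and it expected a path in two stages through one transition state. The forecaster concluded that a strongly exothermic step should have an early transition state.

Let us turn to the calculation. Unless something else is named, an energy here is an electronic energy at B3LYP-D3(BJ)/def2-SVP in the gas phase and a barrier is counted from the complex of the two partners. The bond orders are of Wiberg's kind, in the IAO basis.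

Where does the transition state lie? The transition state comes at 41% of the stretch of the path in which the bonds change. Look at O2 and its neighbours S1, O4 and H2: at 41% of the stretch of the path in which the bonds change, the electronic energy at B3LYP-D3(BJ)/def2-SVP in the gas phase is 20.1 kcal/mol above the complex of the two partners, with S1-O2 at 2.15 Å (bond order 0.47), H2-O5 at 1.69 Å (0.13), O2-H2 at 1.00 Å (0.73), O2-O4 at 1.87 Å (0.47).

How high is the transition state? The calculation gives a barrier of 26.2 kcal/mol above the complex of the two partners, in electronic energy at ωB97M-V/def2-TZVP//B3LYP-D3(BJ)/def2-SVP in the gas phase. Beside it stands a barrier of 20.1 kcal/mol above the complex of the two partners, in electronic energy at B3LYP-D3(BJ)/def2-SVP in the gas phase. The blind forecast of 12.0 kcal/mol for the barrier in electronic energy above the complex of the two partners at B3LYP-D3(BJ)/def2-SVP in the gas phase came out 8.1 kcal/mol too low. For the position of the transition state, the blind forecast that the transition state would be early holds: early or late is judged here by the bond orders: on average the four forming and breaking bonds have come 28% of their way at the transition state (early under 40%, late over 60%), which makes it early; the place on the way, in per cent of the stretch, is a second measure.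

Do the bonds change together, or one after the other? Along the path O2-O4 changes before O2-H2, and along the path H2-O5 lags behind S1-O2. Along the path H2-O5 and O2-H2 change together. As to S1-O2 and O2-O4, the blind forecast that the two bonds would change together along the path is left without a verdict here.

Now look at H2 and its two oxygens, O2 and O5: at 99% of the stretch of the path in which the bonds change, the electronic energy at B3LYP-D3(BJ)/def2-SVP in the gas phase is 12.9 kcal/mol below the complex of the two partners, with S1-O2 at 1.60 Å (bond order 1.12), H2-O5 at 1.06 Å (0.64), O2-H2 at 1.51 Å (0.21), O2-O4 at 2.37 Å (0.02). The point at 99% of that stretch is not the path's end: its energy stands 26.1 kcal/mol above the minimum at the product end of the path. The calculation finds a reaction energy that comes to -39.0 kcal/mol between the minima at the two ends of the path, in electronic energy at B3LYP-D3(BJ)/def2-SVP in the gas phase. The blind forecast that the path would run in two stages does not hold: the path runs in one stage. A basis as small as def2-SVP describes oxidised sulfur poorly. B3LYP-D3(BJ)/def2-SVP puts this step's reaction energy too high: on the same geometries ωB97M-V/def2-TZVP gives -50.0 kcal/mol.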